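I start from the drawing: `C[C:8](C)=[N:9][CH2:3][N:1](N)[CH3:5]>>C[CH:8](C)[N:9]=[CH2:3].N[N:1]=[CH2:5]`. Which of the bonds that form or break has come furthest at the transition state?

I read the reactant `C[C:8](C)=[N:9][CH2:3][N:1](N)[CH3:5]` from left to right. C8 is the carbon of an imine and carries two methyl groups. It is doubly bonded to N9. N9 is singly bonded to the methylene carbon C3. C3 is singly bonded to N1. N1 carries an amino group and a methyl group. C5 is the carbon of that methyl group, and H5 is one of its hydrogens.

Now I go to the product side. I see two molecules, `C[CH:8](C)[N:9]=[CH2:3]` and `N[N:1]=[CH2:5]`. The former H5 sits on C8 there, so C8-H5 forms and C5-H5 breaks. The link between the two pieces, C3-N1, breaks. C5-N1 rises to a double bond. C3-N9 rises to a double bond. C8-N9 drops to a single bond. I count the reacting atoms round the loop: H5, C5, N1, C3, N9, C8. They form a ring of six atoms at the transition state.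

One thing I settle about the ends of the path: at the product end of the path the product molecules lie side by side in one complex.

I take the bonds next.

Reactant end of the path, transition state, product end: in that order, the Wiberg orders (IAO basis, at B3LYP-D3(BJ)/def2-SVP) of the bonds that change: C8-H5 0.00, 0.34, 0.92; C5-H5 0.94, 0.56, 0.00; C3-N1 1.00, 0.36, 0.01; C5-N1 1.01, 1.35, 1.88; C3-N9 0.99, 1.55, 1.99; C8-N9 1.88, 1.32, 1.00.

My opening question gets its reply here: of the bonds that form or break, C3-N1, which breaks, has come furthest at the transition state, 64% of its change in bond order, and C8-H5, which forms, least, 38%. C3-N1 is the bond between the methylene carbon and the nitrogen that holds the amino group. C8-H5 is the bond from the imine carbon to the hydrogen that comes from the methyl group on N1. What does the motion at the saddle point look like? In the frequency calculation the transition state has a single imaginary frequency of 945i cm-1; of the stretching of the three forming and breaking bonds in that mode C8-H5 makes up the largest share, 55%.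

Now the atoms. How do the charges on the six ring members stand at the three places?

The IAO charges on the named atoms, at B3LYP-D3(BJ)/def2-SVP, in e, each at the reactant end of the path, at the transition state and at the product end: H5 0.11, 0.11, 0.13; C5 -0.28, -0.23, -0.20; N1 -0.15, -0.18, -0.14; C3 -0.03, -0.10, -0.11; N9 -0.33, -0.31, -0.26; C8 0.19, 0.13, 0.02.

On the way up, no labelled atom's charge moves by as much as 0.10 e on the way to the transition state. And how is the change spread along the path? By the computed charges, about half of the shift in charge on the named atoms is done by the transition state.

What is left is the height of the climb. For this step the calculation gives a 60.2 kcal/mol barrier in electronic energy above the minimum at the reactant end of the path at ωB97M-V/def2-TZVP//B3LYP-D3(BJ)/def2-SVP in the gas phase.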